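Here is the drawing to read from, and you start with the groups around the reacting atoms: `C[CH2:8][OH:9].Clc1cccc(C[CH:3]=[O:6])c1>>C[CH:8]=[O:9].Clc1cccc(C[CH2:3][OH:6])c1`. As drawn, from left to right, this step is an uncatalysed transfer of two hydrogens from an alcohol to a carbonyl group. Which groups sit at the reacting atoms? On the left stands ethanol, `C[CH2:8][OH:9]`: C8 carries a methyl group, the hydroxyl oxygen O9, H8 and a second hydrogen, and O9 carries H9. Its partner is the aldehyde `[O:6]=[CH:3]Cc1cccc(Cl)c1`: C3 is double-bonded to O6, and it also carries one hydrogen and a methylene group. That methylene links C3 to a benzene ring, and on this ring a chlorine stands meta to the methylene. Where do the two transferred hydrogens go? H8 passes from C8 to C3, so C8-H8 breaks and C3-H8 forms. H9 passes from O9 to O6, so O9-H9 breaks and H9-O6 forms. And the carbon-oxygen bonds? C8-O9 rises to a double bond, and C3-O6 drops to a single bond. On the right you find acetaldehyde, `CC=O`, and the alcohol `OCCc1cccc(Cl)c1`. A barrier is counted from the separated molecules; all barriers rest on electronic energies from B3LYP-D3(BJ)/def2-SVP; the structures are the gas-phase ones throughout, and a solvent model is laid on them in single-point calculations. This step's barrier is 17.1 kcal/mol in the gas phase and 18.4 kcal/mol in a conductor-like polarizable continuum model of toluene, and the shift is +1.3 kcal/mol. Across the 249 steps counted in this class, the median shift of the barrier is +1.4 kcal/mol; eight of ten lie between +1.0 kcal/mol and +1.7 kcal/mol; this step belongs to those counted and lies within that span. For a further step that belongs to this class, the barrier in the conductor-like model of toluene is estimated as the one in the gas phase plus 1.4 kcal/mol; the margin that goes with the estimate is 0.4 kcal/mol (so far does the span reach from its median); the margin is as wide as the shift scatters in the class and says nothing of a model's accuracy. On the present step 17.1 kcal/mol plus 1.4 kcal/mol comes out at 18.5 kcal/mol; the barrier computed in the conductor-like model of toluene is 18.4 kcal/mol, and that leaves 0.1 kcal/mol, inside the margin; had nothing been added, 1.3 kcal/mol would lie between the two. On the same geometries the more reliable ωB97M-V/def2-TZVP gives this step a gas-phase barrier of 26.6 kcal/mol.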